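`Br[C:7]([CH:2]=[CH2:4])=[CH2:6].O=[N+]([O-])[CH:9]=[CH2:5]`

Six atoms carry the whole change: C4, C2, C7 and C6 of the diene `Br[C:7]([CH:2]=[CH2:4])=[CH2:6]`, and C9 and C5 of the nitroalkene `O=[N+]([O-])[CH:9]=[CH2:5]`. At the saddle point these reacting atoms form a ring of six, in the exo arrangement.

What must happen to the bonds? C4-C5 forms and C6-C9 forms. C4-C2 drops to a single bond, C7-C6 drops to a single bond and C5-C9 drops to a single bond, while C2-C7 rises to a double bond. The bromine stays on C7 and the nitro group stays on C9. The result is the cyclohexene `O=[N+]([O-])[C@@H:9]1[CH2:5][CH2:4][CH:2]=[C:7](Br)[CH2:6]1`, in which C9 is a stereocentre.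

Where do the geometries come from? The saddle point and the minima on both sides of it were optimised at B3LYP-D3(BJ)/def2-SVP in the gas phase. Every other level named below is a single point on those structures.

How is an energy to be read in what comes next? The convention is this: unless something else is named, an energy here is an electronic energy at B3LYP-D3(BJ)/def2-SVP in the gas phase, and a barrier is counted from the separated molecules.

How high is the barrier at the level of the geometries, and what do the other four levels give for the same saddle point? In the order of their names, on the geometries optimised at B3LYP-D3(BJ)/def2-SVP, the saddle point's and those of the minima on both sides, the barrier in electronic energy above the separated molecules in the gas phase comes to 8.9 kcal/mol at B3LYP-D3(BJ)/def2-SVP, 8.0 kcal/mol at B3LYP-D3(BJ)/6-31G(d), 9.8 kcal/mol at PBE0-D3(BJ)/def2-TZVP, 16.0 kcal/mol at ωB97M-V/def2-TZVP and 16.3 kcal/mol at ωB97X-D/def2-TZVP.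

What does the reaction energy come to? For the level of the geometries the calculation finds a -52.0 kcal/mol reaction energy in electronic energy between the separate, relaxed molecules of the two sides at B3LYP-D3(BJ)/def2-SVP in the gas phase. With the other basis set comes a -51.6 kcal/mol reaction energy in electronic energy between the separate, relaxed molecules of the two sides at B3LYP-D3(BJ)/6-31G(d)//B3LYP-D3(BJ)/def2-SVP in the gas phase. The next level in the row has a -55.0 kcal/mol reaction energy in electronic energy between the separate, relaxed molecules of the two sides at PBE0-D3(BJ)/def2-TZVP//B3LYP-D3(BJ)/def2-SVP in the gas phase. Then there is a -51.4 kcal/mol reaction energy in electronic energy between the separate, relaxed molecules of the two sides at ωB97M-V/def2-TZVP//B3LYP-D3(BJ)/def2-SVP in the gas phase. The row closes with a -51.4 kcal/mol reaction energy in electronic energy between the separate, relaxed molecules of the two sides at ωB97X-D/def2-TZVP//B3LYP-D3(BJ)/def2-SVP in the gas phase.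

How far does each barrier stand from that of the geometry's own level, and in which direction? As for the change of basis set alone, going from B3LYP-D3(BJ)/def2-SVP to B3LYP-D3(BJ)/6-31G(d)//B3LYP-D3(BJ)/def2-SVP, in electronic energy in the gas phase, moves the barrier, counted from the separated molecules, by 1.0 kcal/mol, which counts as about the same.

What of the next level in the row? Here going from B3LYP-D3(BJ)/def2-SVP to PBE0-D3(BJ)/def2-TZVP//B3LYP-D3(BJ)/def2-SVP, in electronic energy in the gas phase, moves the barrier, counted from the separated molecules, by 0.9 kcal/mol, which counts as about the same.

And the remaining two? For one of them, going from B3LYP-D3(BJ)/def2-SVP to ωB97M-V/def2-TZVP//B3LYP-D3(BJ)/def2-SVP, in electronic energy in the gas phase, raises the barrier, counted from the separated molecules, by 7.0 kcal/mol. For the other, going from B3LYP-D3(BJ)/def2-SVP to ωB97X-D/def2-TZVP//B3LYP-D3(BJ)/def2-SVP, in electronic energy in the gas phase, raises the barrier, counted from the separated molecules, by 7.4 kcal/mol.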